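Here is today's case on the board: `CO[B:9](OC)[CH2:4][C:5]#[CH:2].CC(C)(F)[CH:3]=[O:6]>>CO[B:9](OC)[O:6][C@H:3](C(C)(C)F)[CH:2]=[C:5]=[CH2:4]`. The forecaster's first thought on seeing it was of a ring: B9 would reach for O6 while C2 would attack C3. As drawn, from left to right, this step is a propargylboration of an aldehyde, in which the far end of the triple bond takes the carbonyl carbon over a ring of six. Partner A is `[CH:2]#[C:5][CH2:4][B:9](OC)OC`, which bears C2, C4, C5 and B9, and partner B is `CC(C)(F)[CH:3]=[O:6]`, which bears C3 and O6.

Read the drawing with me. B9 carries two methoxy groups and C4. C4 is joined to C5, and C5 holds a triple bond to C2. C3 is the carbonyl carbon. It bears O6 and a carbon with fluorine and two methyl groups on it. Going across the arrow, C2-C3 forms, B9-O6 forms and C4-B9 breaks. C2-C5 drops to a double bond, C5-C4 rises to a double bond, and O6-C3 drops to a single bond.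

What would you forecast from that alone? The forecaster reasoned that the two methoxy groups would reduce the Lewis acidity of boron. That should make the coordination to O6 moderate and the barrier higher than with more electrophilic boron reagents. The forecaster judged that the fluorinated carbon beside the carbonyl would make C3 more electrophilic and offset part of that cost. The forecaster pictured the forming C2-C3 bond as long and incomplete at the saddle point. It expected C4-B9 to be stretched only modestly, because boron-oxygen bond formation would precede the full cleavage. From those two lengths the forecaster concluded that the transition state would be early. The forecaster guessed figures for the barrier and for both lengths as well.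

Now you open the calculation. What does the saddle point look like? It has a single imaginary frequency of 258i cm-1. Start with the new link between the two carbons. The optimised structure has a C2-C3 distance of 2.26 Å at the transition state, and the forecast of 2.25 Å for C2-C3 is 0.01 Å shorter than the calculated value and counts as a hit. The path ends with a C2-C3 distance of 1.52 Å at the product end of the path.

Now the bond that must break. The path opens with a C4-B9 distance of 1.60 Å at the reactant end of the path. The saddle point has a C4-B9 distance of 1.73 Å at the transition state, and the forecast of 1.80 Å for C4-B9 is 0.07 Å longer than the calculated value and counts as a hit.

And the new link from boron to oxygen? Here you see a B9-O6 distance of 1.60 Å, and the path ends with a B9-O6 distance of 1.37 Å at the product end of the path.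

How far has each bond come? Charges are IAO charges and bond orders are Wiberg bond orders in the IAO basis, at B3LYP-D3(BJ)/def2-SVP. The saddle point shows a C2-C3 bond order of 0.26 at the transition state, a B9-O6 bond order of 0.63 and a C4-B9 bond order of 0.70. Measured along the whole path, C2-C3 stands at 26% of its change in bond order; B9-O6 stands at 58% of its change in bond order; C4-B9 stands at 24% of its change in bond order. The three forming and breaking bonds have made 36% of their change in bond order on average. Which motion carries the imaginary mode? Of the stretching of the three forming and breaking bonds in the imaginary mode, C2-C3 makes up 81%.

Watch the carbonyl atoms as well. At O6 the path opens with O6 with a charge of -0.39 e at the reactant end of the path, and the saddle point has O6 with a charge of -0.33 e at the transition state. At C3 the path opens with C3 with a charge of 0.27 e at the reactant end of the path, and the saddle point has C3 with a charge of 0.23 e at the transition state.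

Concerning the look of the saddle point, the blind forecast that the transition state would be early holds: the saddle point is early. Along the path the bonds change in one stage, with a synchronicity of 0.70 at the transition state.

Which pair of frontier orbitals lies closer? The gap from the HOMO of partner A to the LUMO of partner B at B3LYP-D3(BJ)/def2-SVP, 5.6 eV, is smaller than the gap from the HOMO of partner B to the LUMO of partner A at B3LYP-D3(BJ)/def2-SVP, 8.4 eV.

Now the energies. The level is ωB97M-V/def2-TZVP//B3LYP-D3(BJ)/def2-SVP in the gas phase and the energies are given in free energy (harmonic, 1 atm), unless something else is named; a barrier is counted from the complex of the two partners. What does it cost to bring each partner into shape? Partner A takes 34.7 kcal/mol of electronic energy to distort partner A into its transition-state shape at B3LYP-D3(BJ)/def2-SVP in the gas phase. Partner B takes 8.2 kcal/mol of electronic energy to distort partner B into its transition-state shape at B3LYP-D3(BJ)/def2-SVP in the gas phase. Once the distorted partners meet, you find an electronic interaction energy of -43.5 kcal/mol between the two distorted partners at the transition state at B3LYP-D3(BJ)/def2-SVP in the gas phase. The step as a whole comes with a reaction energy in free energy (harmonic, 1 atm) between the minima at the two ends of the path at ωB97M-V/def2-TZVP//B3LYP-D3(BJ)/def2-SVP in the gas phase that comes to -36.8 kcal/mol.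

How high is the climb itself? The calculation arrives at a barrier in free energy (harmonic, 1 atm) above the complex of the two partners at ωB97M-V/def2-TZVP//B3LYP-D3(BJ)/def2-SVP in the gas phase that comes to 15.0 kcal/mol. The blind forecast of 20.0 kcal/mol for the barrier in free energy (harmonic, 1 atm) above the complex of the two partners at ωB97M-V/def2-TZVP//B3LYP-D3(BJ)/def2-SVP in the gas phase lies 5.0 kcal/mol over the calculated value.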